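Which bonds have to be made and which broken in `COC(=O)[N-:8]/[N+:9](C)=[N:1]/C.CO[C:6]#[C:7]C>>COC(=O)[N:8]1[N:9](C)[N:1](C)[C:7](C)=[C:6]1OC`, and what is each molecule on the two sides?

The step drawn here, read from left to right, is a 1,3-dipolar cycloaddition of an azimine to an alkyne.

N1-C7 has to be made, joining the methyl-bearing nitrogen end of the azimine to the alkyne carbon that carries a methyl group. N8-C6 has to be made as well, joining the nitrogen end that carries the methoxycarbonyl group to the alkyne carbon that carries a methoxy group. The drawing breaks no link between two atoms outright. N1-N9 drops to a single bond, and C7-C6 drops from a triple to a double bond.

The left side holds two molecules. The first, `C/[N:1]=[N+:9](\C)[N-:8]C(=O)OC`, is an open chain of three nitrogens with N9 in the middle, where a methyl group sits. N9 bears a formal positive charge and N8 a formal negative charge, and N1 is doubly bonded to N9. The second, `CC#COC`, is an alkyne with different groups at its two ends.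

The right side holds one molecule, `COC(=O)[N:8]1[C:6](OC)=[C:7](C)[N:1](C)[N:9]1C`, which is a neutral ring of five atoms. The ring runs N8, N9, N1, C7, C6 and back to N8, and the formal charges of the chain are gone.

Both reaction energies are differences between the separate, relaxed molecules of the two sides, product side less reactant side; energies, geometries and harmonic frequencies alike come from B3LYP-D3(BJ)/def2-SVP, gas phase; in this class two molecules become one; 298.15 K, every species an ideal gas at 1 atm.

The electronic reaction energy of this step, -69.9 kcal/mol, becomes -50.5 kcal/mol in free energy: the correction amounts to +19.4 kcal/mol.

The entropy term alone comes to +16.9 kcal/mol: the product is one molecule where two moved and turned freely, and that motion is now vibration; beside the entropy term stands +2.5 kcal/mol of zero-point energy and thermal enthalpy.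

Taking every class together, over 22,021 computed steps in which two molecules become one, none larger than 28 non-hydrogen atoms, the corrections centre on a median of +18.1 kcal/mol, with four in five between +16.1 kcal/mol and +19.7 kcal/mol; a step of an unknown class can go by this: add 18.1 kcal/mol to its electronic reaction energy, give or take 2.0 kcal/mol. The margin is too narrow for some kinds of joining, though, whose correction is only about 15 kcal/mol.

Set apart as this class, 413 counted steps show a median correction of +17.3 kcal/mol, with +15.5 kcal/mol to +18.9 kcal/mol for four in five; this step's own correction lies over that range.

With the class known, add 17.3 kcal/mol to a further step's electronic reaction energy to get the one in free energy, with a margin of 1.8 kcal/mol, as far as that range reaches from the median; both margins are on the correction between the two kinds of energy, neither on the level's own error.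

On this step, by the count of molecules alone, -69.9 kcal/mol plus 18.1 kcal/mol gives -51.8 kcal/mol, 1.3 kcal/mol from the computed -50.5 kcal/mol: inside the count's margin of 2.0 kcal/mol.

By the class's median, -69.9 kcal/mol plus 17.3 kcal/mol, the estimate for this step is -52.6 kcal/mol: a gap of 2.1 kcal/mol to the computed -50.5 kcal/mol, outside the class's margin of 1.8 kcal/mol; on this step the rule by the count of molecules is the closer of the two.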